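Start with what is actually in dispute. Both paths begin at one and the same molecule, `Clc1ccc([C@@H:3]2[CH:8]=[CH:2][CH2:7][N:6]=[N:5]2)cc1`, a six-membered ring of four carbons and two nitrogens. Read the ring atom by atom. C3 carries the chlorophenyl group and one hydrogen and is bonded to N5. C8 and C2 share the carbon-carbon double bond of the ring. C7 is a methylene group bonded to N6, and N6 and N5 share the nitrogen-nitrogen double bond.

What has to happen to this ring? The whole change on the E-alkene path is drawn as `Clc1ccc([C@@H:3]2[CH:8]=[CH:2][CH2:7][N:6]=[N:5]2)cc1>>Clc1ccc(/[CH:3]=[CH:8]/[CH:2]=[CH2:7])cc1.[N:6]#[N:5]`, and the whole change on the Z-alkene path as `Clc1ccc([C@@H:3]2[CH:8]=[CH:2][CH2:7][N:6]=[N:5]2)cc1>>Clc1ccc(/[CH:3]=[CH:8]\[CH:2]=[CH2:7])cc1.[N:6]#[N:5]`. Compare the two lines and the list of bonds comes out identical. C3-N5 breaks and C7-N6 breaks, in the same step. C3-C8 rises to a double bond, C2-C7 rises to a double bond, N5-N6 rises to a triple bond, and C8-C2 drops to a single bond. N5 and N6 leave as dinitrogen. The four carbons stay linked as an open chain, and the chlorophenyl group stays on C3 throughout, its chlorine absent from the list of changing bonds.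

The fork, then, has nothing to do with which bonds change. It lies in the name of the new double bond at C3-C8: the diene `C=C/C=C/c1ccc(Cl)cc1` on the E-alkene path, the diene `C=C/C=C\c1ccc(Cl)cc1` on the Z-alkene path.

A sceptic wants several things settled before saying anything about this fork. How high is the barrier on each path, counted from the shared reactant? Where on the way to the products does each transition state stand? How far have the two breaking bonds come on each path, and do the paths part company there? How do the two products compare in energy? The drawn structures answer none of these, and each needs its own number.

The yardstick comes before the heights. Here it is: energies are given in electronic energy at ωB97M-V/def2-TZVP//B3LYP-D3(BJ)/def2-SVP in the gas phase, unless something else is named, and a barrier is counted from the reactant at its lowest located minimum. The reactant is common to the two paths, and both barriers stand on it.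

How high, then, are the two transition states? From the E-alkene path to the Z-alkene path the barrier in electronic energy above the reactant at its lowest located minimum at ωB97M-V/def2-TZVP//B3LYP-D3(BJ)/def2-SVP in the gas phase goes up by 3.8 kcal/mol, from 9.3 kcal/mol to 13.1 kcal/mol. With both heights on the table, the question between the paths can be put and answered: the E-alkene path is favoured over the Z-alkene path, of the paths computed.

A gap in barriers sends the sceptic to the transition states themselves. Any talk of how far a bond has changed needs a measure, and the measure is this: the bond orders are of Wiberg's kind, in the IAO basis, at B3LYP-D3(BJ)/def2-SVP.

Where do the two saddle points stand between ring and products? In the calculation, the transition state is early in both paths. And the bonds that are being lost, C3-N5 and C7-N6: do the paths part company in what those bonds have done at the saddle point? The two paths are about the same in the mean share of their change in bond order that the two breaking bonds have made, the share of its change in bond order that C3-N5 has made, the share of its change in bond order that C7-N6 has made and the synchronicity, all at the transition state.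

The products are the next place to look. The dinitrogen is the same molecule on both paths, and the two dienes have the same atoms and the same bonds as drawn, with the arrangement at C3-C8 as the one point of difference. What does each path release on the way to its products? The computed E-alkene path comes to a reaction energy of -40.9 kcal/mol in electronic energy between the separate, relaxed molecules of the two sides at ωB97M-V/def2-TZVP//B3LYP-D3(BJ)/def2-SVP in the gas phase on the E-alkene path. The computed Z-alkene path comes to a reaction energy of -38.6 kcal/mol in electronic energy between the separate, relaxed molecules of the two sides at ωB97M-V/def2-TZVP//B3LYP-D3(BJ)/def2-SVP in the gas phase on the Z-alkene path. Set side by side, the reaction energy in electronic energy between the separate, relaxed molecules of the two sides at ωB97M-V/def2-TZVP//B3LYP-D3(BJ)/def2-SVP in the gas phase on the Z-alkene path, -38.6 kcal/mol, is higher than that on the E-alkene path, -40.9 kcal/mol.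

One check remains, on the method. The geometries come with energies of their own, and a sceptic asks to see those barriers as well. There, the barrier in electronic energy above the reactant at its lowest located minimum at B3LYP-D3(BJ)/def2-SVP in the gas phase on the E-alkene path, 5.9 kcal/mol, is lower than that on the Z-alkene path, 8.6 kcal/mol.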